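Bonds to make and break in `Clc1ccccc1[C:2]#[N+:6][O-:3].C[C:8]#[C:9]Br>>C[c:8]1[c:2](-c2ccccc2Cl)[n:6][o:3][c:9]1Br`: C2-C8 and O3-C9 are the two to make, and both are new on the product side. The step drawn here, read from left to right, is a 1,3-dipolar cycloaddition of a nitrile oxide to an alkyne. On the left, `[O-:3][N+:6]#[C:2]c1ccccc1Cl` is the nitrile oxide: C2 is triple-bonded to N6, N6 carries the formal plus charge, and O3, singly bonded to N6, carries the formal minus. The other neighbour of C2 is a benzene ring with a chlorine on the ring carbon next door to the attachment point. Its partner `C[C:8]#[C:9]Br` is an alkyne with a C8-C9 triple bond, a methyl group on C8 and a bromine on C9. On the right stands one molecule, `C[c:8]1[c:2](-c2ccccc2Cl)[n:6][o:3][c:9]1Br`, an isoxazole with no formal charges: a ring of five atoms running C2, N6, O3, C9, C8 and back to C2. Gone are the triple bonds C2-N6 and C8-C9; each is a double bond of that ring in a Kekulé drawing. The new O3-C9 bond puts the ring oxygen on the bromine-bearing carbon, and the new C2-C8 bond joins the aryl-bearing carbon to the methyl-bearing one. Each reaction energy is taken between the separate, relaxed molecules of the two sides; the geometries come from B3LYP-D3(BJ)/def2-SVP and stay the same at both levels; all energies are electronic energies in the gas phase. This step's reaction energy reads -78.5 kcal/mol at M06-2X/def2-TZVP and -84.9 kcal/mol at ωB97M-V/def2-TZVP, a shift of -6.4 kcal/mol. In this class, with 373 steps counted, the median shift is -4.8 kcal/mol and eight of ten fall between -5.6 kcal/mol and -4.0 kcal/mol; among those counted, this step lies under that span. For a further step of this class, take 4.8 kcal/mol off its reaction energy at M06-2X/def2-TZVP to estimate the one at ωB97M-V/def2-TZVP, allowing 0.8 kcal/mol, that span's farthest reach from its median; such a margin covers the move from one level to the other and says nothing of the error left at the second. This step by the rule: -78.5 kcal/mol less 4.8 kcal/mol comes to -83.3 kcal/mol, where ωB97M-V/def2-TZVP gives -84.9 kcal/mol; the two values lie 1.6 kcal/mol apart, outside the margin; the rule aside, 6.4 kcal/mol separates the value at M06-2X/def2-TZVP from the value at ωB97M-V/def2-TZVP.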